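Student: When people quote "the barrier" for this reaction, which number do they actually mean?

Tutor: Start with the bonds in `FC(F)(F)O/[CH:6]=[CH:4]/[CH:1]=[CH:5]/CCC[CH:7]=[CH2:2]>>FC(F)(F)O[C@H:6]1[CH2:2][C@H:7]2CCC[C@H:5]2[CH:1]=[CH:4]1`. C5-C7 and C6-C2 have to form, and each is a new bond. C7-C2 drops to a single bond. C5-C1 and C4-C6 drop to single bonds as well, while C1-C4 rises to a double bond. A chain of three methylene groups links C5 and C7, and the trifluoromethoxy group stays on C6. The product holds a six-membered ring fused to a five-membered ring.

The step drawn here, read from left to right, is an intramolecular Diels-Alder reaction.

What is open can be put as questions. How high does the saddle point stand above the reactant? How far does that figure move when the kind of energy changes? And when the level of theory changes, or when a solvent surrounds the molecule?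

We need a convention to begin with. The level is ωB97M-V/def2-TZVP//B3LYP-D3(BJ)/def2-SVP in the gas phase, the energies are given in electronic energy and a barrier is counted from the reactant at its lowest located minimum, unless something else is named. On that footing, the calculation gives a 26.3 kcal/mol barrier above the reactant at its lowest located minimum, in electronic energy at ωB97M-V/def2-TZVP//B3LYP-D3(BJ)/def2-SVP in the gas phase.

Now walk through the kinds of energy, starting from that bare electronic value. Zero-point energy is the vibrational energy that every molecule keeps even in its ground state. With that term included, the saddle point comes with a 27.2 kcal/mol barrier above the reactant at its lowest located minimum, in electronic energy with zero-point energy at ωB97M-V/def2-TZVP//B3LYP-D3(BJ)/def2-SVP in the gas phase. Enthalpy is next, with a 25.7 kcal/mol barrier above the reactant at its lowest located minimum, in enthalpy at ωB97M-V/def2-TZVP//B3LYP-D3(BJ)/def2-SVP in the gas phase. The harmonic free energy brings a 30.8 kcal/mol barrier above the reactant at its lowest located minimum, in free energy (harmonic, 1 atm) at ωB97M-V/def2-TZVP//B3LYP-D3(BJ)/def2-SVP in the gas phase. Treating the low modes separately, the calculation arrives at a 29.5 kcal/mol barrier above the reactant at its lowest located minimum, in free energy (low modes after Grimme, 1 atm) at ωB97M-V/def2-TZVP//B3LYP-D3(BJ)/def2-SVP in the gas phase. The standard state is the last choice of this kind. Changing it, we meet a 30.8 kcal/mol barrier above the reactant at its lowest located minimum, in free energy (harmonic, 1 M) at ωB97M-V/def2-TZVP//B3LYP-D3(BJ)/def2-SVP in the gas phase. With the low-mode treatment as well, the figure to quote is a 29.5 kcal/mol barrier above the reactant at its lowest located minimum, in free energy (low modes after Grimme, 1 M) at ωB97M-V/def2-TZVP//B3LYP-D3(BJ)/def2-SVP in the gas phase.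

Student: And if the structures stay fixed and only the method changes?

Tutor: Then we compare levels directly. One set of structures, the saddle point and the minima on both sides as optimised at B3LYP-D3(BJ)/def2-SVP, gives a barrier in electronic energy above the reactant at its lowest located minimum in the gas phase of 20.9 kcal/mol at B3LYP-D3(BJ)/def2-SVP, 27.2 kcal/mol at B3LYP/6-31G(d), 24.2 kcal/mol at B3LYP-D3(BJ)/def2-TZVP, 19.0 kcal/mol at PBE0-D3(BJ)/def2-SVP and 26.3 kcal/mol at ωB97M-V/def2-TZVP. Take the alternatives one at a time against the level of the geometries. For the first, set against B3LYP-D3(BJ)/def2-SVP, B3LYP/6-31G(d)//B3LYP-D3(BJ)/def2-SVP raises the barrier, counted from the reactant at its lowest located minimum, by 6.3 kcal/mol; both barriers are in electronic energy in the gas phase. For the second, set against B3LYP-D3(BJ)/def2-SVP, B3LYP-D3(BJ)/def2-TZVP//B3LYP-D3(BJ)/def2-SVP raises the barrier, counted from the reactant at its lowest located minimum, by 3.3 kcal/mol; both barriers are in electronic energy in the gas phase. For the third, set against B3LYP-D3(BJ)/def2-SVP, PBE0-D3(BJ)/def2-SVP//B3LYP-D3(BJ)/def2-SVP lowers the barrier, counted from the reactant at its lowest located minimum, by 1.9 kcal/mol; both barriers are in electronic energy in the gas phase.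

Student: What about a solvent?

Tutor: Two solvents, each in two continuum models, close this part. For the first solvent, going from the gas phase to a conductor-like polarizable continuum model of acetonitrile at B3LYP-D3(BJ)/def2-SVP, in electronic energy, moves the barrier, counted from the reactant at its lowest located minimum, by 0.6 kcal/mol: the two values count as about the same, and going from the gas phase to the SMD (solvation model based on density) continuum model of acetonitrile at B3LYP-D3(BJ)/def2-SVP, in electronic energy, moves the barrier, counted from the reactant at its lowest located minimum, by 0.1 kcal/mol: the two values count as about the same. For the second solvent, going from the gas phase to a conductor-like polarizable continuum model of toluene at B3LYP-D3(BJ)/def2-SVP, in electronic energy, moves the barrier, counted from the reactant at its lowest located minimum, by 0.3 kcal/mol: the two values count as about the same, and going from the gas phase to the SMD (solvation model based on density) continuum model of toluene at B3LYP-D3(BJ)/def2-SVP, in electronic energy, moves the barrier, counted from the reactant at its lowest located minimum, by 0.0 kcal/mol: the two values count as about the same.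

That leaves the place where the step leads. The path ends with a -37.6 kcal/mol reaction energy between the minima at the two ends of the path, in electronic energy at B3LYP-D3(BJ)/def2-SVP in the gas phase. The other figure is a -40.8 kcal/mol reaction energy between the minima at the two ends of the path, in electronic energy at ωB97M-V/def2-TZVP//B3LYP-D3(BJ)/def2-SVP in the gas phase.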